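`c1ccc([CH:6]=[N+:9]=[N-:3])cc1.FC(F)(F)[C:2]#[CH:1]>>FC(F)(F)[C:2]1=[CH:1][C@@H:6](c2ccccc2)[N:9]=[N:3]1`

`CC(=O)[CH:6]=[N+:9]=[N-:3].FC(F)(F)[C:2]#[CH:1]>>CC(=O)[C@@H:6]1[N:9]=[N:3][C:2](C(F)(F)F)=[CH:1]1`

The two reactions drawn here belong to one class: read from left to right, each is a 1,3-dipolar cycloaddition of a diazo compound to an alkyne.

Both reactions share one partner and one reacting chain. The alkyne is the same molecule in each: C1 carries a hydrogen, C2 carries the trifluoromethyl group, and a triple bond joins the two. Each diazo compound contains the chain C6, N9, N3, with one hydrogen on C6, a positive formal charge on N9 and a negative formal charge on N3, the end of the chain. In both reactions two bonds form, C6-C1 and N3-C2, and no bond breaks as drawn: C6-N9 drops to a single bond, and C1-C2 becomes a double bond. The one change lies in the group on C6. In the phenyl member a benzene ring is attached to C6 through one of its carbons; in the acetyl member the acetyl group is attached there through its carbonyl carbon. Either group sits directly on an atom that acquires a new bond. Each product is a ring of five atoms, C6, N9, N3, C2 and C1, neutral as drawn, with a double bond between the two nitrogen atoms, a double bond between C1 and C2, and the trifluoromethyl group on C2. C6 is the saturated ring atom, bonded to hydrogen, N9, C1 and the varied group.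

The energies in both media rest on the geometries optimised in the gas phase; the zero of both barriers is the separated molecules; at 1.0 kcal/mol or less a gap counts as too close to call; every barrier below is an electronic energy at B3LYP-D3(BJ)/def2-SVP.

In the gas phase the calculation gives 8.4 kcal/mol for the phenyl member and 11.0 kcal/mol for the acetyl member; between the two lies a gap of 2.6 kcal/mol, the phenyl member being the lower.

In a conductor-like polarizable continuum model of toluene the barrier is 8.4 kcal/mol for the phenyl member and 11.8 kcal/mol for the acetyl member, a gap of 3.4 kcal/mol with the phenyl member as the lower.

With the change of medium the phenyl member's barrier moves by 0.0 kcal/mol and the acetyl member's by +0.8 kcal/mol; taken as the acetyl member's barrier less the phenyl member's, the gap is +2.6 kcal/mol in the gas phase and +3.4 kcal/mol in the conductor-like model of toluene, a move of 0.8 kcal/mol.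

Over 406 counted pairs, made of 379 reactions of this class, the same change of medium moves a barrier by 0.9 kcal/mol in the median and a pair's gap by 0.3 kcal/mol, sizes without sign; eight of ten gaps move by 0.7 kcal/mol or less; the order that is called in the gas phase, in 281 pairs, stands in the conductor-like model of toluene in 261, is turned round in none and is too close to call in 20; this pair is among those counted.

With a further pair of the class in view, the gap in the conductor-like model of toluene is usually found within 0.7 kcal/mol of the gap in the gas phase; a barrier by itself moves by 0.9 kcal/mol in the median, at least twice as far as a gap (0.3 kcal/mol); these numbers leave aside how near the continuum model comes to the truth.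

Worked on this pair: a move of 0.8 kcal/mol, beyond the allowance of 0.7 kcal/mol; and the order stands: the lower barrier is the phenyl member's in the gas phase and in the conductor-like model of toluene.

How often such an estimate holds was counted on some computed cases of the class; for further cases it may hold less often.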